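Take the reaction as drawn, `C[C:4]#[N+:6][CH2-:5].C[C:2]#[C:8]C1CCC1>>C[C:4]1=[N:6][CH2:5][C:8](C2CCC2)=[C:2]1C`, and start with the groups on and next to its reacting atoms. The step drawn here, read from left to right, is a 1,3-dipolar cycloaddition of a nitrile ylide to an alkyne. What is the first molecule? It is the ylide, with C4, N6 and C5 linked in a row, a methyl group on C4, a positive formal charge on N6 and a negative formal charge on the methylene end C5. And the second molecule? It is the alkyne, with a methyl group on C2 and a cyclobutyl group on C8. Which bonds form? Two of them: C4-C2 forms between the two methyl-bearing carbons, and C5-C8 forms between the methylene end and the carbon that carries the cyclobutyl group. What do you get? You get a five-membered ring of C4, N6, C5, C8 and C2, and it carries no formal charge. C2-C8, a triple bond in the alkyne, is a double bond in the product. The carbon-nitrogen triple bond of the ylide is a double bond there as well, and C5 is a ring methylene between N6 and C8. The level is B3LYP-D3(BJ)/def2-SVP throughout, and the kind of energy is electronic; no structure was relaxed in a solvent model: each such model acts on the gas-phase geometries as they are; the zero of every barrier is the separated molecules. This step has a barrier of 8.2 kcal/mol in the gas phase and one of 9.9 kcal/mol in a conductor-like polarizable continuum model of acetonitrile; the shift with the change of medium is +1.7 kcal/mol. Looking at all 305 counted steps of this class, eight of ten shifts lie from +1.1 kcal/mol to +2.6 kcal/mol, around a median of +1.8 kcal/mol; this step belongs to those counted and lies within that span. For a further step that belongs to this class, to get the barrier in the conductor-like model of acetonitrile, add 1.8 kcal/mol to the one in the gas phase; the margin on that is 0.8 kcal/mol, the span's greatest distance from the median; what the margin covers is the shift's spread among the counted steps, not a model's error. Carried out on this step, the rule gives 8.2 kcal/mol plus 1.8 kcal/mol, that is 10.0 kcal/mol, while the conductor-like model of acetonitrile gives 9.9 kcal/mol; the two lie 0.1 kcal/mol apart, inside the margin; had nothing been added, 1.7 kcal/mol would lie between the two.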